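The question is how high the barrier of the step `O=[N+]([O-])c1ccc(-c2cccc(-[c:9]3[o:4][c:7](=O)[s:1][n:8]3)c2)cc1>>O=[C:7]=[O:4].O=[N+]([O-])c1ccc(-c2cccc([C:9]#[N+:8][S-:1])c2)cc1` stands at each level of theory when the geometries are held fixed.

Two bonds have to break, C9-O4 and S1-C7. Both lie in the five-membered ring of the reactant, whose atoms run C9, O4, C7, S1, N8 and back to C9. C9 carries the benzene ring that links on to the nitro-bearing ring, and C7 carries the carbonyl oxygen. Breaking C9-O4 and S1-C7 frees C7 with O4 and the carbonyl oxygen as one molecule, while C9, N8 and S1 stay in the other. C7-O4 rises to a double bond in the same step. C9-N8 is drawn as a triple bond on the product side, where N8 has a formal plus charge and S1 a formal minus charge. The step drawn here, read from left to right, is a loss of carbon dioxide from a 1,3,4-oxathiazol-2-one to a nitrile sulfide.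

The saddle point and the minima on both sides were optimised at B3LYP-D3(BJ)/def2-SVP, and every other level here is a single point on those geometries. What does a change of level do to the barrier? How high does the barrier then stand at each level? And what reaction energy goes with each?

For all the energies in this answer, the level is B3LYP-D3(BJ)/def2-SVP in the gas phase and the energies are given in electronic energy, unless something else is named; a barrier is counted from the reactant at its lowest located minimum.

Take the shifts one level at a time. Opening with the level that keeps the same basis set, in electronic energy in the gas phase, the change from B3LYP-D3(BJ)/def2-SVP to B3LYP/def2-SVP//B3LYP-D3(BJ)/def2-SVP moves the barrier, counted from the reactant at its lowest located minimum, by 0.3 kcal/mol, which counts as about the same. With a new functional and a new basis set, in electronic energy in the gas phase, the change from B3LYP-D3(BJ)/def2-SVP to PBE0-D3(BJ)/def2-TZVP//B3LYP-D3(BJ)/def2-SVP raises the barrier, counted from the reactant at its lowest located minimum, by 7.1 kcal/mol. A further pair of functional and basis set comes next, and in electronic energy in the gas phase, the change from B3LYP-D3(BJ)/def2-SVP to M06-2X/6-31G(d)//B3LYP-D3(BJ)/def2-SVP raises the barrier, counted from the reactant at its lowest located minimum, by 7.7 kcal/mol. For the last pair, in electronic energy in the gas phase, the change from B3LYP-D3(BJ)/def2-SVP to ωB97X-D/6-311+G(d,p)//B3LYP-D3(BJ)/def2-SVP raises the barrier, counted from the reactant at its lowest located minimum, by 4.4 kcal/mol.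

Now the barriers themselves, in the same order of levels. The saddle point stands at a 34.2 kcal/mol barrier in electronic energy above the reactant at its lowest located minimum at B3LYP-D3(BJ)/def2-SVP in the gas phase. Next comes a 34.5 kcal/mol barrier in electronic energy above the reactant at its lowest located minimum at B3LYP/def2-SVP//B3LYP-D3(BJ)/def2-SVP in the gas phase. The calculation then assigns it a 41.3 kcal/mol barrier in electronic energy above the reactant at its lowest located minimum at PBE0-D3(BJ)/def2-TZVP//B3LYP-D3(BJ)/def2-SVP in the gas phase. The third single point yields a 41.9 kcal/mol barrier in electronic energy above the reactant at its lowest located minimum at M06-2X/6-31G(d)//B3LYP-D3(BJ)/def2-SVP in the gas phase. The series closes with a 38.6 kcal/mol barrier in electronic energy above the reactant at its lowest located minimum at ωB97X-D/6-311+G(d,p)//B3LYP-D3(BJ)/def2-SVP in the gas phase.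

Now the reaction energies, in that order again. The two sides of the step stand apart by a 15.1 kcal/mol reaction energy in electronic energy between the separate, relaxed molecules of the two sides at B3LYP-D3(BJ)/def2-SVP in the gas phase. Next comes a 10.2 kcal/mol reaction energy in electronic energy between the separate, relaxed molecules of the two sides at B3LYP/def2-SVP//B3LYP-D3(BJ)/def2-SVP in the gas phase. The following entry is a 21.5 kcal/mol reaction energy in electronic energy between the separate, relaxed molecules of the two sides at PBE0-D3(BJ)/def2-TZVP//B3LYP-D3(BJ)/def2-SVP in the gas phase. After it stands a 20.5 kcal/mol reaction energy in electronic energy between the separate, relaxed molecules of the two sides at M06-2X/6-31G(d)//B3LYP-D3(BJ)/def2-SVP in the gas phase. The series closes with a 15.2 kcal/mol reaction energy in electronic energy between the separate, relaxed molecules of the two sides at ωB97X-D/6-311+G(d,p)//B3LYP-D3(BJ)/def2-SVP in the gas phase.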